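`C[CH:8]=[C:3]=O.C1CC([CH:9]=[O:2])C1>>C[C@@H:8]1[C:3](=O)[O:2][C@H:9]1C1CCC1`

`C[CH:8]=[C:3]=O.Fc1cc(F)cc([CH:9]=[O:2])c1>>C[C@H:8]1[C:3](=O)[O:2][C@@H:9]1c1cc(F)cc(F)c1`

Taken from left to right as drawn, the one reaction is a [2+2] cycloaddition of a ketene with a carbonyl compound to a beta-lactone and so is the other.

Both reactions start from the same ketene on the left-hand side, methylketene: C8 carries a methyl group and a hydrogen and is doubly bonded to C3, which also bears a doubly bonded oxygen. The second molecule on the left-hand side is an aldehyde in each case, with C9 doubly bonded to O2 and carrying one hydrogen. The right-hand side of each reaction is a single molecule that contains a four-membered ring of C8, C3, O2 and C9. Two bonds form in both members: C8-C9 and C3-O2. Of the bonds present on the left-hand side, C8-C3 drops to a single bond, and C9-O2 drops to a single bond. The one group that is changed is the group on C9: a four-membered carbon ring in the cyclobutyl member, a fluorinated benzene ring in the 3,5-difluorophenyl member. On each side of both reactions this group is bonded directly to C9, an atom whose bonds change; on the right-hand side C9 is a ring atom between C8 and O2. The two fluorine atoms of the 3,5-difluorophenyl member stand further off, on the two meta carbons of the benzene ring.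

At neither level is a structure relaxed again: reactants and products stand as optimised at B3LYP-D3(BJ)/def2-SVP; which member has the lower, that is the more negative, reaction energy is said only for differences above 1.0 kcal/mol; a reaction energy is, for both members, the difference between the separate, relaxed molecules of the two sides, left-hand side subtracted from right-hand side; the four reaction energies are electronic energies, computed for the gas phase. The reaction energies at B3LYP-D3(BJ)/def2-SVP are -35.5 kcal/mol (the cyclobutyl member) and -30.4 kcal/mol (the 3,5-difluorophenyl member): the cyclobutyl member is lower in reaction energy by 5.1 kcal/mol. The cyclobutyl member has a reaction energy of -36.0 kcal/mol at ωB97M-V/def2-TZVP, the 3,5-difluorophenyl member one of -32.4 kcal/mol; the difference comes to 3.6 kcal/mol, and the lower value belongs to the cyclobutyl member. On paper, the 3,5-difluorophenyl member's reaction forwards and the cyclobutyl member's backwards add up to an exchange, whose energy is the 3,5-difluorophenyl member's reaction energy less the cyclobutyl member's. From B3LYP-D3(BJ)/def2-SVP to ωB97M-V/def2-TZVP, -0.5 kcal/mol is the shift of the cyclobutyl member's reaction energy and -2.0 kcal/mol that of the 3,5-difluorophenyl member's: the difference goes from +5.1 kcal/mol to +3.6 kcal/mol, a change of 1.5 kcal/mol. In this class, where 461 pairs of 357 reactions are counted, by size, reaction energies shift by 0.8 kcal/mol in the median and differences change by 0.4 kcal/mol; eight in ten differences change by no more than 0.9 kcal/mol; a lower member is named at B3LYP-D3(BJ)/def2-SVP in 393 pairs; at ωB97M-V/def2-TZVP that member stays lower in 382, gives way in none, and the call is too close in 11; that count includes this pair. For a pair of the class that was not counted, the difference at B3LYP-D3(BJ)/def2-SVP serves as the estimate at ωB97M-V/def2-TZVP, to within 0.9 kcal/mol eight times out of ten; the ranking is kept in 382 of 393 ranked pairs; one reaction energy alone shifts by 0.8 kcal/mol in the median, at least double the 0.4 kcal/mol of a difference; the accuracy of either level is not what these counts test. Held against that rule, this pair's difference changes by 1.5 kcal/mol, outside the rule's 0.9 kcal/mol; and the cyclobutyl member keeps the lower reaction energy from B3LYP-D3(BJ)/def2-SVP to ωB97M-V/def2-TZVP.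

How often such an estimate holds was counted on some computed cases of the class; for further cases it may hold less often.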